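At the reactant end of the path, before any bond has started to change, the whole step can be set down as drawn: `CCC(=O)C[C@@:3]1([O:9]C)[N:2]=[N:5]1>>CCC(=O)C[C:3][O:9]C.[N:2]#[N:5]`. As drawn, from left to right, this step is a loss of dinitrogen from a diazirine to a carbene.

The reactant, `CCC(=O)C[C:3]1([O:9]C)[N:2]=[N:5]1`, holds a three-membered ring of one carbon and two nitrogens. Those ring atoms are C3, N2 and N5: C3 is singly bonded to each nitrogen, and N2 and N5 are joined to each other by a double bond. C3 bears no hydrogen, and it carries two groups outside the ring. On one side stands the methoxy group, attached through O9, whose oxygen also bears a methyl group. On the other stands a methylene group, and that methylene group is joined to the carbon of a ketone carbonyl group, which also bears an ethyl group. The carbonyl carbon thus stands two bonds from C3.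

Between the two ends of the path, two bonds break: C3-N2 and C3-N5. Both are bonds of the ring, and both run from the same carbon. With them gone the ring is open, and the two nitrogens leave as a molecule of their own, `[N:2]#[N:5]`, in which N2-N5 is drawn as a triple bond. What stays behind is the carbene `CCC(=O)C[C:3][O:9]C`. C3 there is bonded to two atoms, O9 and the carbon of the methylene group, and neither nitrogen remains on it. C3-O9 is drawn as a single bond in both the reactant and the carbene. The ketone carbonyl group and the ethyl group stand in both structures as they were drawn. Every atom of the reactant is found in one of the two products, and the step takes one molecule to two.

Where, between the reactant and the two products, does the saddle point stand as C3-N2 and C3-N5 break?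

How far a bond has come means the share that it has made of its change in Wiberg bond order between the path's two ends; energies are electronic, at B3LYP-D3(BJ)/def2-SVP, in the gas phase, counted from the minimum at the reactant end of the path. This step's barrier is 27.1 kcal/mol and its reaction energy +0.6 kcal/mol. The saddle point has C3-N2 at 2.00 Å (bond order 0.53) and C3-N5 at 1.70 Å (bond order 0.69). 35%: so far, on the mean, the two breaking bonds have come at the saddle point; over 54 steps of the class, computed alike, the median is 37%, and the middle eight tenths run from 31% to 42%: this step lies inside that span. Of these steps the half with a reaction energy of +2.2 kcal/mol or under has its saddle points at a median of 35%, the other half at 41%: in this class the bonds have come less far at the saddle points of the steps with the lower reaction energies; this step is of the half with the lower reaction energies. Beside two other classes computed alike, from the most downhill on, each with its median reaction energy and the median of how far the bonds have come at its saddle points: 143 steps of the kind a reduction of a carbonyl group by a borane (hydride from boron to carbon): -41.0 kcal/mol, 31%; 617 steps of the kind a hetero-Diels-Alder reaction of a diene with a heterodienophile: -15.4 kcal/mol, 43%; this step's own class, 54 steps: +2.2 kcal/mol, 37%. On a next step of this step's class allow for 6 points to either side of the class's median: eight of ten or more of its steps lie within that; less far the lower that next step's reaction energy. On the same geometries the more reliable ωB97M-V/def2-TZVP gives this step a reaction energy of -4.1 kcal/mol. In electronic energy the step is therefore downhill, not uphill. At ωB97M-V/def2-TZVP the median reaction energy for this step's class would be about -3 kcal/mol in place of +2.2 kcal/mol, so over half of the steps counted for it are downhill, not uphill.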